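`COc1ccccc1[C:3]1=[CH:2][CH:6]=[CH:8][C@:7]1(C)[CH:4]=O>>COc1ccccc1[C:3]1=[C:7](C)[C@@H:8]([CH:4]=O)[CH:6]=[CH:2]1`

`C[C@:7]1([CH:4]=O)[CH:8]=[CH:6][CH:2]=[C:3]1c1ccc(Cl)cc1>>C[C:7]1=[C:3](c2ccc(Cl)cc2)[CH:2]=[CH:6][C@@H:8]1[CH:4]=O`

The two reactions shown share their class: either one, taken from left to right as drawn, is a [1,5]-sigmatropic shift of an acyl group around a cyclopentadiene ring.

The single change between the two structures is the group on C3: a 2-methoxyphenyl ring in the 2-methoxyphenyl member, a 4-chlorophenyl ring in the 4-chlorophenyl member. The 2-methoxyphenyl ring carries its methoxy group on the carbon adjacent to the point of attachment, and the 4-chlorophenyl ring carries its chlorine on the carbon opposite that point. The atom labels apply alike to both members, and so does everything that now concerns the five-membered ring of C3, C2, C6, C8 and C7. On the left-hand side of each reaction, C7 holds a methyl group and a formyl group, whose carbon is C4. On the right-hand side, the formyl group stands on C8, and C7 holds the methyl group alone. C4-C8 forms and C4-C7 breaks. C7-C3 rises to a double bond, and so does C6-C2. C8-C6 drops to a single bond, and so does C2-C3. The changed group therefore sits on an atom of two bonds that change, C7-C3 and C2-C3. On each side, C3 is bonded to C7, so the group stands next to the atom bearing C4 on the left-hand side. On the right-hand side, C4 stands on C8, two ring bonds from C3.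

The reaction energies compared are electronic ones, for the gas phase; the structures of reactants and products were optimised once, at B3LYP-D3(BJ)/def2-SVP, and both levels use them; reaction energies are ranked with their signs, the more negative being the lower, and not ranked at 1.0 kcal/mol or less apart; either member's reaction energy is a difference between the reactant and the product, each at its lowest located minimum: right-hand side less left-hand side.

Taken at B3LYP-D3(BJ)/def2-SVP, the reaction energy is 2.7 kcal/mol in the 2-methoxyphenyl member's case and 1.2 kcal/mol in the 4-chlorophenyl member's, so that the 4-chlorophenyl member lies 1.5 kcal/mol lower.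

The 2-methoxyphenyl member's reaction energy at B3LYP-D3(BJ)/def2-TZVP amounts to 0.9 kcal/mol, the 4-chlorophenyl member's to 0.3 kcal/mol: a difference of 0.6 kcal/mol, too close to call.

The difference, the 4-chlorophenyl member's reaction energy less the 2-methoxyphenyl member's, is itself a reaction energy: that of a formal exchange, the 4-chlorophenyl member's reaction run forwards and the 2-methoxyphenyl member's run backwards.

From B3LYP-D3(BJ)/def2-SVP to B3LYP-D3(BJ)/def2-TZVP, -1.8 kcal/mol is the shift of the 2-methoxyphenyl member's reaction energy and -0.9 kcal/mol that of the 4-chlorophenyl member's; with its sign, the difference is -1.5 kcal/mol before and -0.6 kcal/mol after the change, 0.9 kcal/mol apart.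

In this class, where 155 pairs of 129 reactions are counted, by size, reaction energies shift by 0.5 kcal/mol in the median and differences change by 0.2 kcal/mol; eight in ten differences change by no more than 0.5 kcal/mol; ranking is possible at B3LYP-D3(BJ)/def2-SVP for 78 pairs: at B3LYP-D3(BJ)/def2-TZVP the ranking comes out the same in 73, opposite in none, too close to call in 5; this pair is part of that count.

For a pair of the class that was not counted, the difference at B3LYP-D3(BJ)/def2-SVP is kept as the estimate at B3LYP-D3(BJ)/def2-TZVP, with 0.5 kcal/mol either way covering eight cases out of ten; the ranking is kept in 73 of 78 ranked pairs; single reaction energies are shifted at least twice as much, 0.5 kcal/mol against 0.2 kcal/mol in the median; whether either level is right in itself, these counts do not say.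

In this pair the difference changes by 0.9 kcal/mol, outside the rule's 0.5 kcal/mol; the 4-chlorophenyl member lies lower at B3LYP-D3(BJ)/def2-SVP, while at B3LYP-D3(BJ)/def2-TZVP no lower member can be named.

How often such an estimate holds was counted on some computed cases of the class; for further cases it may hold less often.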